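The bonds to be made in `CC[C:7]([CH:4]=[CH2:5])=[CH2:3].CC(=O)/[CH:8]=[CH:2]/Cl>>CC[C:7]1=[CH:4][CH2:5][C@H:2](Cl)[C@@H:8](C(C)=O)[CH2:3]1` are C5-C2 and C3-C8. C2 carries the chlorine and C8 the acetyl group, while the ethyl group stands on C7. Along the way C2-C8 drops to a single bond, C5-C4 drops to a single bond and C7-C3 drops to a single bond, and C4-C7 rises to a double bond. With both new bonds in place, a six-membered carbon ring closes through C7, C4, C5, C2, C8 and C3.

The step drawn here, read from left to right, is a Diels-Alder reaction.

What structure lies between the two sides? The calculation locates a saddle point at B3LYP-D3(BJ)/def2-SVP in the gas phase, where the reacting atoms form a ring of six atoms. This saddle point is endo, with the acetyl group as the reference group, and s-cis. The minima on both sides were optimised at this same level, and the two other levels are single points on those geometries.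

How high does the saddle point stand, and how far does that number differ from level to level? Energies are given in electronic energy at B3LYP-D3(BJ)/def2-SVP in the gas phase and a barrier is counted from the separated molecules, unless something else is named. For the level of the geometries, the step has a barrier that comes to 9.3 kcal/mol above the separated molecules, in electronic energy at B3LYP-D3(BJ)/def2-SVP in the gas phase. The first of the single points yields a barrier that comes to 10.9 kcal/mol above the separated molecules, in electronic energy at PBE0-D3(BJ)/def2-TZVP//B3LYP-D3(BJ)/def2-SVP in the gas phase. The second yields a barrier that comes to 16.2 kcal/mol above the separated molecules, in electronic energy at ωB97M-V/def2-TZVP//B3LYP-D3(BJ)/def2-SVP in the gas phase.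

And what separates the two ends of the step? The step comes with a reaction energy that comes to -48.4 kcal/mol between the separate, relaxed molecules of the two sides, in electronic energy at B3LYP-D3(BJ)/def2-SVP in the gas phase. The first single point returns a reaction energy that comes to -51.7 kcal/mol between the separate, relaxed molecules of the two sides, in electronic energy at PBE0-D3(BJ)/def2-TZVP//B3LYP-D3(BJ)/def2-SVP in the gas phase. The second returns a reaction energy that comes to -49.3 kcal/mol between the separate, relaxed molecules of the two sides, in electronic energy at ωB97M-V/def2-TZVP//B3LYP-D3(BJ)/def2-SVP in the gas phase.

How large is the gap in the barrier between each single point and the level of the geometries? Taking the levels in the same order, from B3LYP-D3(BJ)/def2-SVP to PBE0-D3(BJ)/def2-TZVP//B3LYP-D3(BJ)/def2-SVP the barrier, counted from the separated molecules, rises by 1.6 kcal/mol; both barriers are in electronic energy in the gas phase. For the second single point, from B3LYP-D3(BJ)/def2-SVP to ωB97M-V/def2-TZVP//B3LYP-D3(BJ)/def2-SVP the barrier, counted from the separated molecules, rises by 6.9 kcal/mol; both barriers are in electronic energy in the gas phase.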